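A: In `CC(C)[C:9]1=[C:2](C)[CH2:6][C:1](=[O:7])[CH2:4]1>>CC(C)[C:9]([C:2](C)=[CH2:6])=[CH2:4].[C-:1]#[O+:7]` the bonds to break are C4-C1 and C6-C1. Nothing new is joined: every pair of atoms bonded in the products is already bonded in the reactant.

B: So the step is two breaks plus changes of order. Which ones?

A: Start with the two carbons that give up C1. As drawn, `C[C:2]1=[C:9](C(C)C)[CH2:4][C:1](=[O:7])[CH2:6]1` is a five-membered ring of C1, C4, C9, C2 and C6, with O7 on C1 as a ketone. C4 and C6 are the two methylene carbons flanking C1. C4 is bonded to C9, and C6 is bonded to C2. With C1 gone from both, C4-C9 rises to a double bond and C2-C6 rises to a double bond.

B: What happens to the double bond already in the ring, then?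

A: C9-C2 drops to a single bond. The chain C4, C9, C2, C6 is then the diene `C=C(C)C(=C)C(C)C`, with a double bond at each end and a single bond in the centre.

B: Where do the substituents go?

A: The isopropyl group stays on C9 and the methyl group stays on C2. Neither group touches a bond that changes. They do make C4 and C6 different as drawn, so C4-C1 and C6-C1 are two distinct bonds.

B: And C1 with O7?

A: C1 keeps O7 as its only partner. C1-O7 is drawn double in the reactant and triple in `[C-]#[O+]`, carbon monoxide, with a formal minus on carbon and a formal plus on oxygen.

B: So one molecule gives two, with two bonds broken and four changed in order. How high is the barrier to that?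

A: Each number in a solvent rests on single points at the gas-phase geometries, in electronic energy at B3LYP-D3(BJ)/def2-SVP, and is set against the gas phase; the barrier is counted from the minimum at the reactant end of the path; up to 0.5 kcal/mol counts as about the same. The calculation finds a barrier of 56.4 kcal/mol in the gas phase for C1 and O7 leaving the ring.

B: For acetonitrile, the conductor-like model raises the barrier by 2.2 kcal/mol; SMD raises it by 3.9 kcal/mol. For toluene, the conductor-like model raises the barrier by 1.2 kcal/mol; SMD raises it by 3.3 kcal/mol.

A: Acetonitrile leaves the barrier 1.0 kcal/mol above where toluene leaves it, both in the conductor-like model.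

B: The charges are IAO charges. The labelled atoms as drawn are the ring carbons C1, C4, C9, C2 and C6 and the oxygen O7, and the bonds that change at them are C4-C1 and C6-C1, which break, and C4-C9, C2-C6, C1-O7 and C9-C2, which change order. At the transition state the labelled atoms bear 0.41 e less charge, signs aside, than at the reactant end of the path. In every 100 steps computed alike whose labelled atoms bear over 0.10 e less charge, signs aside, at the transition state, acetonitrile in the conductor-like model lowers the barrier in 31, raises it in 32 and leaves it about the same in 37: this step belongs to the 32 with the higher barrier; in SMD acetonitrile raises this step's barrier.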